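How high is the barrier when a nickel alkyl passes a hydrogen from its chain to the metal? The drawing sets out the case: `[Ni:2]([Br:5])([CH2:1][CH2:6]c1sc2c(NC(=NS2(=O)=O)NC2(CC2)c2ccc(cc2)OC)c1)<-[C:4]1N(c2c(cc(C)cc2C)C)C=CN1c1c(C)cc(C)cc1C>>[NiH:2]<-1([Br:5])(<-[C:4]2N(c3c(cc(cc3C)C)C)C=CN2c2c(C)cc(C)cc2C)<-[CH:6](=[CH2:1]1)c1cc2c(s1)S(=O)(N=C(N2)NC1(c2ccc(OC)cc2)CC1)=O`

What happens here is a beta-hydride elimination at nickel. In the starting complex Ni2 bears a dimesityl imidazolylidene carbene and bromide. The source of both geometries and energies is a neural network potential, OrbMol v2. Carbon C4 lies in a five-membered ring between its nitrogens, and each of those nitrogens carries an aryl ring with methyl groups on it. The third group on the metal is a chain: C1 is bonded to Ni2, and C6 is bonded to C1, to H6, to a second, unnamed hydrogen and to a thiophene ring. That thiophene ring is fused to a six-membered ring holding a sulfonyl sulfur and its nitrogens. The ring carbon between those nitrogens carries an amino group, whose nitrogen is bonded to a cyclopropane ring, and the same cyclopropane carbon bears a para-methoxyphenyl group. All of this far framework stays as drawn from start to end, and the action lies at Ni2, C1, C6 and H6. By the drawing, Ni2-H6 forms, and C6-H6 breaks; C6 joins Ni2 as part of the bound alkene.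

The drawing leaves several matters open. Is H6 already in touch with the metal before the step begins? At the start H6 and C6 are held by Ni2 in an agostic contact that is not drawn. What stands across the metal from what? At the start C1 stands across Ni2 from C4, at the end the former H6 from Br5, and no rearranged form was examined. Which spin state does the complex take? The complex was taken as a singlet throughout.

How tightly does the metal hold the chain at the outset? In the starting form C6-H6 reads 1.20 Å, and Ni2-C6 is 2.11 Å in the starting form. How does the contact between metal and hydrogen develop along the step? In the starting form Ni2-H6 is 1.64 Å, at the top of the barrier 1.44 Å, in the final form 1.43 Å. No length is given for C6-H6 in the transition structure, where the method is less sure. What happens to the carbon frame meanwhile? In the starting form Ni2-C1 is 1.88 Å, at the top of the barrier 2.00 Å. C1-C6 goes from 1.48 Å through 1.40 Å at the top of the barrier to 1.36 Å. And the other two groups on the metal? Ni2-Br5 passes from 2.30 Å through 2.37 Å at the top of the barrier to 2.41 Å. At the top of the barrier Ni2-C4 reads 1.91 Å; it is 1.95 Å in the starting form and 1.88 Å in the final form.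

OrbMol v2 aims to copy ωB97M-V/def2-TZVPD, and a small network taught at that level on similar steps corrected the electronic energies. What, then, does the climb cost? The zero is the starting form, with gas-phase electronic energy, unless said otherwise. The step faces a 4.0 kcal/mol barrier in electronic energy. A single initial conformer stands behind the barrier. The same step carries a free energy barrier of 4.1 kcal/mol at 298 K and one atmosphere (low modes after Grimme). Thermal terms stem from the uncorrected potential. Where does the step finish? The end lies 1.2 kcal/mol above the start in electronic energy; in free energy at 298 K, the end minus the start is 1.7 kcal/mol. What margin goes with these figures? One barrier of the step, forward or back, is near the error of the method. Zero-point energy is left out of the electronic energies, while a hydrogen moves in this step. The remaining steps of the cycle were left out.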